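`Cl[C:4]([CH:6]=[CH2:1])=[CH2:8].O=C1C=CC(=O)[CH:3]=[C:5]1Cl`

What happens to the barrier of this cycloaddition when the group on C4 of the diene is changed?

Let us start with the drawings, before any number. The quinone `O=C1C=CC(=O)[C:5](Cl)=[CH:3]1` is the same in all four reactions. Its C5 bears a chlorine atom and stands next to a carbonyl carbon. Its neighbour C3 bears a hydrogen atom and stands next to the other carbonyl carbon. The diene is a chain of four carbons: C1, C6, C4 and C8. C1 and C8 are methylene ends, C6 bears a hydrogen atom, and C4 bears the group that varies. That group sits on an inner carbon of the diene, on no atom that forms a new bond, and C4 is directly bonded to C8, which does form one.

The reaction, drawn for the chloro member, is `Cl[C:4]([CH:6]=[CH2:1])=[CH2:8].O=C1C=CC(=O)[CH:3]=[C:5]1Cl>>O=C1C=CC(=O)[C@H:3]2[CH2:8][C:4](Cl)=[CH:6][CH2:1][C@@:5]12Cl`. Two bonds form in every member: C1-C5 and C8-C3. A ring of six atoms closes through C1, C6, C4, C8, C3 and C5. C6-C4 rises to a double bond. C1-C6, C4-C8 and C5-C3 all drop to a single bond.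

Now the members. The chloro member starts from the diene `[CH2:1]=[CH:6][C:4](=[CH2:8])Cl`, the bromo member from `[CH2:1]=[CH:6][C:4](=[CH2:8])Br`, the fluoro member from `[CH2:1]=[CH:6][C:4](=[CH2:8])F` and the methyl member from `[CH2:1]=[CH:6][C:4](=[CH2:8])C`. Three of them form one group, with a halogen atom on C4. The methyl member stands apart, with a carbon atom on C4. The reacting atoms and the bonds that change are the same in all four.

What should such a change do? The forecaster reasoned that the electron-poor quinone would make the step depend on how well the diene donates electron density. The forecaster thought that the methyl group would be a clean donor and would give the lowest barrier. It reasoned that the halogens would all pull inductively and donate only weakly through their lone pairs. The forecaster judged that fluorine would be the strongest inductive acceptor and would deplete the diene most, so fluoro should sit highest. It thought that chlorine and bromine would withdraw less and, mistakenly, that they would donate somewhat better than fluorine, which is in fact the best π donor of these halogens. The forecaster argued that bromine would be the softest of the three and would lend the transition state a little extra stabilization, so bromo should lie just below chloro. The expected sequence of rising barriers would then be methyl, bromo, chloro, fluoro.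

Now for the numbers. Throughout, energies are given in electronic energy at ωB97M-V/def2-TZVP//B3LYP-D3(BJ)/def2-SVP in the gas phase, unless something else is named, and a barrier is counted from the separated molecules. The members are compared by their exo transition states, and the endo ones are left out. On the height of the barriers, the blind forecast that the barriers would rise in the order the methyl member, the bromo member, the chloro member and the fluoro member holds as far as the calculation tells them apart: in rising order of the barrier in electronic energy above the separated molecules at ωB97M-V/def2-TZVP//B3LYP-D3(BJ)/def2-SVP in the gas phase: the methyl member, 16.9 kcal/mol, and the bromo member, 17.5 kcal/mol, and the chloro member, 17.7 kcal/mol, about the same; the fluoro member, 18.8 kcal/mol. The four values span a range of 1.9 kcal/mol between the lowest and the highest value of the barrier in electronic energy above the separated molecules at ωB97M-V/def2-TZVP//B3LYP-D3(BJ)/def2-SVP in the gas phase in the series.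

Which other quantity changes from one member to the next? Take the reaction energy first. In rising order of the reaction energy in electronic energy between the separate, relaxed molecules of the two sides at ωB97M-V/def2-TZVP//B3LYP-D3(BJ)/def2-SVP in the gas phase: the methyl member, -46.6 kcal/mol, and the bromo member, -46.4 kcal/mol, and the chloro member, -46.3 kcal/mol, about the same; the fluoro member, -45.1 kcal/mol.

Next comes the transition state itself, and how far the bonds have changed there. For this part, bond orders are Wiberg bond orders in the IAO basis, at B3LYP-D3(BJ)/def2-SVP. The transition state is early in all four members. Bond orders give one measure: on average the two forming bonds stand at 36% of their change in bond order at the transition state of the chloro member, and on average the two forming bonds stand at 36% of their change in bond order at the transition state of the bromo member. For the other two, on average the two forming bonds stand at 36% of their change in bond order at the transition state of the fluoro member, and on average the two forming bonds stand at 36% of their change in bond order at the transition state of the methyl member.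

Lengths give a second measure. The optimised structures have 2.38 Å for C1-C5 and 2.12 Å for C8-C3 at the transition state of the chloro member, beside 2.37 Å for C1-C5 and 2.12 Å for C8-C3 at the transition state of the bromo member. The other two members have 2.36 Å for C1-C5 and 2.13 Å for C8-C3 at the transition state of the fluoro member, beside 2.38 Å for C1-C5 and 2.13 Å for C8-C3 at the transition state of the methyl member.

Within a single member, the two forming bonds can also be set against each other. At the transition state of the chloro member, C8-C3 is further along than C1-C5. Likewise, at the transition state of the bromo member, C1-C5 is less advanced than C8-C3, and C8-C3 is further along than C1-C5 at the transition state of the methyl member.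

How evenly do the two bonds change at the saddle point? The calculation gives a synchronicity of 0.78 at the transition state of the chloro member and a synchronicity of 0.78 at the transition state of the bromo member. The remaining two members come to a synchronicity of 0.78 at the transition state of the methyl member and a synchronicity of 0.81 at the transition state of the fluoro member.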